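The azomethine ylide `[CH2-:7]/[N+:5](C)=[CH:9]\C` has a methyl group on N5, a methyl group on C9 and an unsubstituted methylene end at C7. The terminal alkyne `[CH:2]#[C:1]Cc1ccoc1` has hydrogen on C2, while C1 bears a methylene that carries a 3-furyl ring. In the reaction as drawn, `C/[N+:5]([CH2-:7])=[CH:9]/C.c1cc(C[C:1]#[CH:2])co1>>C[N:5]1[CH2:7][C:1](Cc2ccoc2)=[CH:2][C@H:9]1C`, C9-C2 and C7-C1 form and close a ring. The second member uses the ylide with `[CH:2]#[C:1]CC(=O)OCC`, where the same methylene carries an ethoxycarbonyl group. That group is the one change in the pair. It sits on neither reacting carbon of the alkyne, and the methylene stands between it and C1.

The forecaster reasoned that the barrier would depend mainly on how easily the alkyne would accept electron density from the ylide. The forecaster reasoned that the methylene would insulate the alkyne from conjugation, and that only an inductive pull and through-space contact would remain. The forecaster expected the ester to pull density through the sigma framework and make the alkyne slightly more electrophilic. In the forecaster's view the carbonyl oxygen could also reach the cationic nitrogen of the ylide. The forecaster thought the 3-furyl group would act through dispersion contact, and that this contact would be weaker and less directional than the ester's. The forecaster expected the ethoxycarbonyl member to have the lower barrier, and it expected the methylene to limit the gap.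

Unless something else is named, barriers are counted from the separated molecules and given in electronic energy, in the gas phase, at ωB97M-V/def2-TZVP//B3LYP-D3(BJ)/def2-SVP. The blind forecast that the ethoxycarbonyl member would have the lower barrier holds: the barrier in electronic energy above the separated molecules at ωB97M-V/def2-TZVP//B3LYP-D3(BJ)/def2-SVP in the gas phase for the 3-furyl member, 0.9 kcal/mol, is higher than that for the ethoxycarbonyl member, -0.2 kcal/mol. As for the size of the gap, the blind forecast of 1.5 kcal/mol for the gap by which the ethoxycarbonyl member would lie below the other, both barriers taken in electronic energy above the separated molecules at ωB97M-V/def2-TZVP//B3LYP-D3(BJ)/def2-SVP in the gas phase, came out 0.4 kcal/mol too large, which counts as a hit. In the calculation, the barrier in electronic energy above the separated molecules at ωB97M-V/def2-TZVP//B3LYP-D3(BJ)/def2-SVP in the gas phase of the 3-furyl member lies 1.1 kcal/mol above that of the ethoxycarbonyl member.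

The varied group's methylene is attached to C1. The next bond to ask about is C7-C1. C7-C1 at the transition state of the 3-furyl member, 2.48 Å, is shorter than that bond at the transition state of the ethoxycarbonyl member, 2.52 Å. Within each member, the partner bond at C2 stands beside it: C9-C2 at the transition state of the ethoxycarbonyl member, 2.46 Å, is shorter than C7-C1, 2.52 Å, while C9-C2 at the transition state of the 3-furyl member, 2.49 Å, and C7-C1, 2.48 Å, are about the same. The progress of the two bonds comes next. The bond orders are of Wiberg's kind, in the IAO basis, at B3LYP-D3(BJ)/def2-SVP. C9-C2 and C7-C1 are about equally far along at the transition state of the ethoxycarbonyl member, and at the transition state of the 3-furyl member, C7-C1 and C9-C2 are about equally far along. For the step as a whole, the two members are about the same in the mean share of their change in bond order that the two forming bonds have made and the synchronicity, all at the transition state, and the transition state is early in both members. Each path ends at its ring, `C[C@@H]1C=C(Cc2ccoc2)CN1C` for the 3-furyl member and `CCOC(=O)CC1=C[C@@H](C)N(C)C1` for the ethoxycarbonyl member. At that end of the step, the reaction energy in electronic energy between the separate, relaxed molecules of the two sides at ωB97M-V/def2-TZVP//B3LYP-D3(BJ)/def2-SVP in the gas phase for the ethoxycarbonyl member, -87.1 kcal/mol, and that for the 3-furyl member, -86.5 kcal/mol, are about the same. For comparison, the barrier in electronic energy above the separated molecules at B3LYP-D3(BJ)/def2-SVP in the gas phase for the 3-furyl member, -1.9 kcal/mol, is higher than that for the ethoxycarbonyl member, -3.1 kcal/mol.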